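`C=[C:5]1O[CH:1]=[CH:6][NH:8]1`

The forecaster reasoned that we are looking at a ring contraction. It pictured C5 letting go of N8 and swinging over to C1, with the ring oxygen becoming the apex of a three-membered ring. Let us put the two drawings next to each other before we go on. The reactant is `C=[C:5]1O[CH:1]=[CH:6][NH:8]1`, a five-membered ring, and the product is `[H]/[N:8]=[CH:6]/[C@H:1]1O[C:5]1=C`, a three-membered ring that carries an imine side arm. Between the two drawings C5-C1 forms and N8-C5 breaks. N8-C6 rises to a double bond, and C1-C6 drops to a single bond. The four reacting atoms C5, C1, C6 and N8 make up a ring of four at the saddle point.

Now the expectations. The forecaster thought that the reactant is well stabilised by lone-pair donation from both heteroatoms into the exocyclic double bond. It reasoned that the small ring of the product would be costly and that this donation would largely be gone there. The forecaster concluded that the step should be strongly uphill, so the transition state should be late. It expected C5-C1 to be already rather short there and N8-C5 to be substantially stretched. For the barrier, the forecaster argued that a migration of this kind would suffer from a poor orbital match, and it reasoned that the cost of the small ring would have to be paid largely before the top. It therefore expected a very high barrier.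

We turn to the calculation, geometry first. The saddle point shows 1.85 Å for C5-C1 and 2.17 Å for N8-C5 at the transition state. To ask how much bonding sits behind these distances we need a definition: by bond order is meant the Wiberg bond order in the IAO basis, by charge the IAO charge, at B3LYP-D3(BJ)/def2-SVP on the data set's geometries. The calculation gives a C5-C1 bond order of 0.46 at the transition state and an N8-C5 bond order of 0.32. For the two bonds of the side arm it gives an N8-C6 bond order of 1.68 and a C1-C6 bond order of 1.27. On how far each of the two main bonds has come: C5-C1 stands at 46% of its change in bond order, and N8-C5 stands at 72% of its change in bond order. For the pair as a whole, on average the two forming and breaking bonds stand at 59% of their change in bond order. The charges that the calculation gives are a charge of 0.31 e on C5 and a charge of -0.42 e on N8.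

Next the energies, and for these we fix our convention: the level is B3LYP-D3/TZVP in the gas phase and the energies are given in electronic energy, unless something else is named; a barrier is counted from the reactant as the data set optimised it on its own. The energies are the RGD1 data set's own, at B3LYP-D3/TZVP; the set assigned the saddle point to this reaction with a trained classifier and reports no path followed from it at a DFT level; bond orders and charges are ours, at B3LYP-D3(BJ)/def2-SVP on the data set's geometries. For the forward direction the calculation gives a barrier of 80.5 kcal/mol in electronic energy at B3LYP-D3/TZVP in the gas phase (above the reactant as the data set optimised it on its own). Between the two sides it gives a reaction energy of 27.1 kcal/mol in electronic energy at B3LYP-D3/TZVP in the gas phase (between the molecules of the two sides, each as the data set optimised it on its own). For the way back it gives a reverse barrier of 53.4 kcal/mol in electronic energy at B3LYP-D3/TZVP in the gas phase (above the product as the data set optimised it on its own).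

Now we go through the guesses one by one. On the forming bond: the blind forecast of 1.95 Å for C5-C1 at the transition state came out 0.10 Å too long, which counts as a hit. On the breaking bond: the forecast of 2.00 Å for N8-C5 came out 0.17 Å too short. On the look of the saddle point: the blind forecast that the transition state would be late does not hold: the saddle point is central. On the height: the blind forecast of 50.0 kcal/mol for the barrier in electronic energy at B3LYP-D3/TZVP in the gas phase (above the reactant as the data set optimised it on its own) came out 30.5 kcal/mol too low.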